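`C[N:4](C)[C:1](=[O:3])[CH2:2][C:8]#N`

Which bonds at N4, C1, C2 and C8 have to be made and broken in `C[N:4](C)[C:1](=[O:3])[CH2:2][C:8]#N>>[O:3]=[C:1]=[CH2:2].C[N:4](C)[C:8]#N`? The bonds that change in this step: a carbon-nitrogen bond forms, a carbon-carbon bond breaks, a carbon-nitrogen bond breaks and a carbon-carbon single bond becomes a double bond; the members of its class, steps that start from one molecule, drawn from two public data sets and recomputed here, share this pattern. In the steps of one class the same bonds change and the same ones share an atom; the members have at most 10 non-hydrogen atoms. By label, N4-C8 has to be made, while C2-C8 and N4-C1 have to be broken. The reactant is a single neutral molecule, a tertiary amide. Its carbonyl carbon C1 is double-bonded to O3 and single-bonded to the dimethylamino nitrogen N4 and to the methylene carbon C2. N4 bears two methyl groups, and C2 bears two hydrogens. C2 also bears the cyano group, whose carbon C8 is triple-bonded to an unlabelled nitrogen. In the drawing, N4 and C8 are joined through C1 and C2 alone. At the saddle point, N4, C1, C2 and C8 form a four-membered ring, and O3 lies outside it. The products are two neutral molecules. In ketene, C2-C1 rises to a double bond, and C1 now bears O3 and C2 alone. In dimethylcyanamide, N4 now bears its two methyl groups and C8, and C8 bears N4 in place of C2. B3LYP-D3(BJ)/def2-SVP, gas phase, for energies, geometries and harmonic frequencies alike; in this class one molecule passes through the saddle point, and both barriers count from the minimum at the reactant end of the path. Zero-point energy is what a molecule's vibrations keep at absolute zero; a barrier takes in its change from starting point to saddle point. This step's barrier: 81.1 kcal/mol in electronic energy, 78.9 kcal/mol with zero-point energy; the correction is -2.2 kcal/mol. -2.6 kcal/mol is the median correction over 387 of the class's steps, and -3.4 kcal/mol to -1.6 kcal/mol holds four in five of them; the step told here lies inside that range. The rule to carry over: electronic barrier less 2.6 kcal/mol gives the barrier with zero-point energy, within 1.0 kcal/mol for at least four in five counted steps. Here: 81.1 kcal/mol less 2.6 kcal/mol leaves 78.5 kcal/mol, against 78.9 kcal/mol computed: 0.4 kcal/mol apart, inside the margin.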